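Notes to self on `C=[C:9]([C:3](=O)[OH:1])[C:2](N)=O>>C=[C:9]=[C:3]=O.N[C:2](=O)[OH:1]`. Start from the drawing of `C=[C:9]([C:3](=O)[OH:1])[C:2](N)=O`. C9 is the substituted carbon of a terminal alkene, with a methylene end on its other side. It carries two carbonyl groups: the acid carbon C3, which bears the hydroxyl oxygen O1, and the amide carbon C2, which bears the amino group. So O1 and C2 are joined through C3 and C9, and these four atoms are the ones that react.

What has to happen to reach `C=[C:9]=[C:3]=O` and `N[C:2](=O)[OH:1]`? The hydroxyl oxygen changes its carbon: C2-O1 forms and C3-O1 breaks. The amide carbon leaves the alkene carbon: C2-C9 breaks. In the same step C3-C9 rises to a double bond, which leaves a chain of cumulated double bonds ending in the old acid carbonyl. The fragment that departs keeps the amino group, its own carbonyl oxygen and the hydroxyl group it has just picked up. At the saddle point the reacting atoms O1, C2, C9 and C3 form a ring of four atoms.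

The saddle point and the minima on both sides were optimised at B3LYP-D3(BJ)/def2-SVP; every other level below is a single point on those geometries. Convention for these notes: energies are given in electronic energy at B3LYP-D3(BJ)/def2-SVP in the gas phase, unless something else is named, and a barrier is counted from the minimum at the reactant end of the path.

How high is the climb through that ring, and what does the step cost end to end? At the geometry's own level the answer is a barrier of 88.4 kcal/mol in electronic energy above the minimum at the reactant end of the path at B3LYP-D3(BJ)/def2-SVP in the gas phase. The two ends of the path are separated by a 44.9 kcal/mol reaction energy in electronic energy between the minima at the two ends of the path at B3LYP-D3(BJ)/def2-SVP in the gas phase.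

How far does the number differ from level to level? Taking away the dispersion term and keeping the basis set, I get a barrier of 88.2 kcal/mol in electronic energy above the minimum at the reactant end of the path at B3LYP/def2-SVP//B3LYP-D3(BJ)/def2-SVP in the gas phase. For the shift, set against B3LYP-D3(BJ)/def2-SVP, B3LYP/def2-SVP//B3LYP-D3(BJ)/def2-SVP moves the barrier, counted from the minimum at the reactant end of the path, by 0.2 kcal/mol, which counts as about the same, both in electronic energy in the gas phase. The reaction energy there is a 43.6 kcal/mol reaction energy in electronic energy between the minima at the two ends of the path at B3LYP/def2-SVP//B3LYP-D3(BJ)/def2-SVP in the gas phase.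

Next level: the single points yield a barrier of 87.5 kcal/mol in electronic energy above the minimum at the reactant end of the path at M06-2X/def2-TZVP//B3LYP-D3(BJ)/def2-SVP in the gas phase. Here set against B3LYP-D3(BJ)/def2-SVP, M06-2X/def2-TZVP//B3LYP-D3(BJ)/def2-SVP moves the barrier, counted from the minimum at the reactant end of the path, by 0.9 kcal/mol, which counts as about the same, both in electronic energy in the gas phase. End to end this is a 43.7 kcal/mol reaction energy in electronic energy between the minima at the two ends of the path at M06-2X/def2-TZVP//B3LYP-D3(BJ)/def2-SVP in the gas phase.

Final level: the result is a barrier of 85.9 kcal/mol in electronic energy above the minimum at the reactant end of the path at ωB97M-V/def2-TZVP//B3LYP-D3(BJ)/def2-SVP in the gas phase, alongside a 45.7 kcal/mol reaction energy in electronic energy between the minima at the two ends of the path at ωB97M-V/def2-TZVP//B3LYP-D3(BJ)/def2-SVP in the gas phase. As for its shift, set against B3LYP-D3(BJ)/def2-SVP, ωB97M-V/def2-TZVP//B3LYP-D3(BJ)/def2-SVP lowers the barrier, counted from the minimum at the reactant end of the path, by 2.5 kcal/mol, both in electronic energy in the gas phase.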